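`[c:8]1(-[n:6]2c(Cl)n[cH:5][c:7]2-[c:3]2[c:2]([F:1])ccc[c:4]2F)ccc(cc1)OC(F)(F)F`, case A, is the first drawing to read for your question about how much it takes to swing one ring past its neighbour. Start at the trifluoromethoxy group, step across the benzene ring that carries it to C8, and cross to N6. You are now in a five-membered ring with two nitrogens, and the carbon between those nitrogens carries chlorine. Go one atom along from N6 to C7, where C3-C7 leaves for a difluorophenyl ring. That bond is the axis.

Now take `c1nc(N)c2C(N(CCOc2n1)c1c[c:10]([c:13](-[c:19]2[c:15]([F:18])ccc[c:11]2[F:16])[cH:17]c1)[F:14])=O`, case B. Begin at the amino group on its pyrimidine ring and enter the seven-membered ring fused to it, which holds a carbonyl, a ring nitrogen and an oxygen. Leave that nitrogen for a benzene ring and cross to C13, opposite the carbon bearing the nitrogen. There C19-C13 leads to another difluorophenyl ring.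

The two axes share that kind of partner at one end. They part at the other end: a five-membered ring with two nitrogens in case A, a benzene ring in case B.

The step, each time, is a turn around the bond that joins two aromatic rings, through the flat form. Both motions were computed the same way. The neural network potential OrbMol v2 gave both energies and geometries. Take case A first, and begin with the atoms on either side of the axis. Around C3-C7 of case A, C2 bears a fluorine, C4 bears a fluorine, N6 bears an aryl ring and C5 bears a hydrogen. Going through the plane brings C2 of case A past C5 and C4 past N6. The angle between the two ring planes of case A moves from about 60° through 0° in the transition structure to about 60°. N6-C8 of case A turns as well on the way. Where C2 of case A passes C5, F1···H5 closes to 2.08 Å at the transition state. Barriers count from the first minimum, as gas-phase electronic energy. On that scale the step costs a 9.3 kcal/mol barrier for case A. Each barrier comes from one starting conformer only. The end minus the start of case A is 0.1 kcal/mol, too little to call one the lower. The potential mimics ωB97M-V/def2-TZVPD.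

Case B goes through the same steps in the same order. Of the four atoms beside the axis of case B, C10 bears a fluorine, C17 bears a hydrogen, C11 bears a fluorine and C15 bears a fluorine. Going through the plane brings C11 of case B past C17 and C15 past C10. The twist about C19-C13 of case B goes from about 60° in the first minimum to 0° in the transition structure and to about 55° in the second minimum. At the transition state the dihedral angle C11-C19-C13-C10 of case B comes to 180°. C19-C13 of case B moves from 1.48 Å through 1.51 Å in the transition structure to 1.48 Å. The angle C15-C19-C13 of case B moves from 122° through 127° in the transition structure to 122°. At the transition state, where C11 of case B meets C17, F16···H17 is down to 1.88 Å. Where C15 of case B passes C10, the nearest approach is F18···F14 at 2.29 Å. The climb here takes a barrier of 15.5 kcal/mol for case B. The end minus the start of case B is 0.4 kcal/mol, too little to call one the lower. Each molecule has a single computed saddle point here, and more may exist. Now set the two side by side. Case B has the higher barrier, 6.2 kcal/mol above that of case A. Hold that gap up against both drawings as you read it. These are different molecules, so a gap in barrier need not come from the axis alone.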